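The reactant `C[c:8]1[n:5][n:3][n:2](C(F)(F)F)[n:4]1` is a tetrazole, a five-membered ring of one carbon and four nitrogens, and it carries two substituents. A methyl group sits on the ring carbon C8, and a trifluoromethyl group sits on N2. The other three ring atoms bear no substituent. C8 has N4 and N5 as its ring neighbours, and N2 has N3 and N4 as its ring neighbours. N4 is thus the one ring atom bonded to both substituted positions, and N3-N5 is the one ring bond that touches neither of them.

The reaction as drawn is `C[c:8]1[n:5][n:3][n:2](C(F)(F)F)[n:4]1>>C[C:8]#[N+:4][N-:2]C(F)(F)F.[N:5]#[N:3]`. Read from left to right, it is the fragmentation of one reactant into two products. One product is `[N:5]#[N:3]`, molecular nitrogen, made of N3 and N5, the two ring atoms that link C8 to N2 on one side of the ring. The other is `C[C:8]#[N+:4][N-:2]C(F)(F)F`, a nitrile imine, which keeps the chain C8, N4, N2 with both substituents in their places: the methyl group on C8 and the trifluoromethyl group on N2. No bond to either substituent changes in the drawing.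

For the nitrogen molecule to leave, two ring bonds must break, C8-N5 and N2-N3. These are the two bonds that tie the N3-N5 unit to the rest of the ring, one at each end. N4 stays bonded to both C8 and N2. On the product side, C8-N4 is drawn as a triple bond, with a formal positive charge on N4 and a formal negative charge on N2. N3-N5 is drawn as a triple bond as well.

No structure was relaxed in a solvent: each number there rests on single points at the gas-phase geometries and is set against the gas phase; energies are electronic, at B3LYP-D3(BJ)/def2-SVP, the barrier counted from the minimum at the reactant end of the path; 0.5 kcal/mol or less counts as about the same. The calculation finds a barrier of 31.4 kcal/mol in the gas phase. Acetonitrile lowers the barrier by 0.2 kcal/mol in the conductor-like model and raises it by 0.2 kcal/mol in SMD: both count as about the same as in the gas phase. Toluene leaves the barrier unchanged to the tenth of a kcal/mol in the conductor-like model and raises it by 0.4 kcal/mol in SMD: both count as about the same as in the gas phase. In the conductor-like model the barrier comes out about the same in acetonitrile and in toluene: 0.2 kcal/mol apart. The charges are IAO charges. The labelled atoms are the ring atoms C8, N2, N3, N4 and N5 as drawn: C8-N5 and N2-N3 break at them, and C8-N4 and N3-N5 are the two bonds drawn triple on the product side. At the transition state the labelled atoms bear 0.30 e less charge, signs aside, than at the reactant end of the path. Take 100 steps computed alike whose labelled atoms bear over 0.10 e less charge, signs aside, at the transition state: acetonitrile in the conductor-like model lowers the barrier in 31 of them, leaves it about the same in 35 and raises it in 34; this step is among the 35 with about the same barrier; in SMD acetonitrile leaves this step's barrier about the same.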